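`CC[C:2]1=[CH:9][CH2:4][N:5]=[N:3][C@@H:1]1c1ccccc1>>CC/[C:2]([CH:9]=[CH2:4])=[CH:1]/c1ccccc1.[N:5]#[N:3]`

`F[C:2]1=[CH:9][CH2:4][N:5]=[N:3][C@H:1]1c1ccccc1>>F/[C:2]([CH:9]=[CH2:4])=[CH:1]/c1ccccc1.[N:5]#[N:3]`

Each of the two reactions drawn here, read from left to right, is a retro-Diels-Alder loss of dinitrogen from a 3,6-dihydropyridazine to a diene.

The single change between the two structures stands on C2: the ethyl member carries an ethyl group there, and the fluoro member carries a fluorine atom. Each reactant is a six-membered ring with two adjacent nitrogen atoms. Going round the ring, C1 bears a phenyl group and one hydrogen and is bonded to N3; N3 is double-bonded to N5; N5 is bonded to the methylene carbon C4; C4 is bonded to C9; C9 is double-bonded to C2; and C2 is bonded back to C1. Two bonds break in both members, C4-N5 and C1-N3, and none forms. In the same step, N3-N5 rises to a triple bond, C4-C9 and C2-C1 each rise to a double bond, and C9-C2 drops to a single bond. C2 is an end of neither breaking bond; it lies next to C1, which loses its bond to N3. The products are dinitrogen, made up of N3 and N5, and an open-chain diene running from C4 through C9 and C2 to C1, with the phenyl group on C1 and the ethyl group or fluorine atom on C2.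

Gaps of 1.0 kcal/mol or less are left uncalled; both media are asked on one set of geometries, optimised in the gas phase; all barriers here are electronic energies from one level, B3LYP-D3(BJ)/def2-SVP; the zero of both barriers is the reactant at its lowest located minimum. In the gas phase, the ethyl member has a barrier of 10.3 kcal/mol and the fluoro member one of 8.2 kcal/mol: the fluoro member has the lower one, by 2.1 kcal/mol. In a conductor-like polarizable continuum model of acetonitrile one finds a barrier of 12.7 kcal/mol for the ethyl member and of 10.2 kcal/mol for the fluoro member, a gap of 2.5 kcal/mol with the fluoro member as the lower. The barriers move by +2.4 kcal/mol for the ethyl member and by +2.0 kcal/mol for the fluoro member between the gas phase and the conductor-like model of acetonitrile; the gap between the two, counted as the fluoro member's barrier less the ethyl member's, changes from -2.1 kcal/mol to -2.5 kcal/mol, by 0.4 kcal/mol. Taking the counted pairs of the class together, 315 pairs of 253 reactions, 1.9 kcal/mol is the median size of a barrier's move and 0.4 kcal/mol that of a gap's; eight of ten gaps move by 0.8 kcal/mol or less; the order that is called in the gas phase, in 144 pairs, stands in the conductor-like model of acetonitrile in 124, is turned round in 1 and is too close to call in 19; the count holds this pair too. As for a further pair of this class, what the gap is in the gas phase serves as the estimate in the conductor-like model of acetonitrile, and 0.8 kcal/mol is what eight of ten keep within; a barrier by itself moves by 1.9 kcal/mol in the median, at least twice as far as a gap (0.4 kcal/mol); the 0.8 kcal/mol comes from the spread of the gaps' moves and holds nothing of the error of the continuum model. With 0.4 kcal/mol, the move of this pair's gap lies within the 0.8 kcal/mol that eight of ten keep; the pair's order holds: the fluoro member has the lower barrier in the gas phase and in the conductor-like model of acetonitrile.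

How often such an estimate holds was counted on some computed cases of the class; for further cases it may hold less often.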